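What could the forecaster see, and what could it not? It saw the drawn structures, the bonds that change, the level and the medium. It saw no number of the calculation: no energy, no length, no charge. The step as drawn is `C[C:8](=O)[N:9](C)/[C:4](C)=[N:7]/c1cccnc1>>C[C:8](=O)[N:7](c1cccnc1)/[C:4](C)=[N:9]/C`. As drawn, from left to right, this step is a 1,3-shift of an acyl group between the two nitrogens of an amidine.

What can be read off the drawing? On the left, C8 carries the acetyl oxygen and a methyl group and is bonded to N9, which also carries a methyl group. C4 carries a methyl group, is bonded to N9 and is double-bonded to N7, and N7 carries the pyridine ring. On the right, C8 is bonded to N7, and N9 is double-bonded to C4. So C8-N7 forms and C8-N9 breaks, while N9-C4 rises to a double bond and C4-N7 drops to a single bond.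

None of that says how much the change costs, or what the atoms look like on the way. That needed reasoning. The forecaster pictured C8 passing through a cyclic arrangement of C8, N9, C4 and N7. It reasoned that C8 would have to take on both nitrogens at once, and that this would fix the height of the barrier. The forecaster reasoned that N7 would be a mediocre nucleophile because its lone pair would be shared with the pyridine ring and the amidine, but it was mistaken about the amidine: this imine lone pair lies in the amidine's plane, outside its π system. N9 should leave with some compensation, since it would become an imine nitrogen conjugated with C4. The forecaster concluded that the step only swaps which nitrogen bears the acyl group, so the transition state should sit near the middle of the path. Both partial bonds would be long at that point. The forecaster expected C8-N7 to exceed C8-N9 because the nitrogen with the aryl ring would approach less tightly.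

Each of these claims can now be tested, but a height means nothing until its terms are fixed. Those terms are simple: the level is ωB97M-V/def2-TZVP//B3LYP-D3(BJ)/def2-SVP in the gas phase and the energies are given in electronic energy, unless something else is named; a barrier is counted from the minimum at the reactant end of the path.

How high is the climb? The calculation gives a barrier in electronic energy above the minimum at the reactant end of the path at ωB97M-V/def2-TZVP//B3LYP-D3(BJ)/def2-SVP in the gas phase that comes to 30.8 kcal/mol. The blind forecast of 30.0 kcal/mol for the barrier in electronic energy above the minimum at the reactant end of the path at ωB97M-V/def2-TZVP//B3LYP-D3(BJ)/def2-SVP in the gas phase lies 0.8 kcal/mol under the calculated value and counts as a hit.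

And how do the two ends of the path compare? The step comes with a reaction energy of 4.3 kcal/mol in electronic energy between the minima at the two ends of the path at ωB97M-V/def2-TZVP//B3LYP-D3(BJ)/def2-SVP in the gas phase.

An energy says nothing about where the atoms are, so the distances have to be asked for one side at a time. The departing side goes from a C8-N9 distance of 1.42 Å at the reactant end of the path to a C8-N9 distance of 1.76 Å at the transition state. The forecast of 1.95 Å for C8-N9 is 0.19 Å longer than the calculated value.

What of the incoming side? The optimised path has a C8-N7 distance of 1.69 Å and a C8-N7 distance of 1.40 Å at the product end of the path. The blind forecast of 2.05 Å for C8-N7 at the transition state is 0.36 Å longer than the calculated value. Set side by side, C8-N9 at the transition state, 1.76 Å, is longer than C8-N7, 1.69 Å. The forecast that C8-N7 would be the longer of the two does not hold.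

Charges and bond orders come next, and their terms come with them: bond orders are Wiberg bond orders in the IAO basis and charges are IAO charges, at B3LYP-D3(BJ)/def2-SVP.

Does charge shift at the two nitrogens? N7 starts with a charge of -0.31 e on N7 at the reactant end of the path and then shows a charge of -0.22 e on N7 at the transition state. N9 starts with a charge of -0.17 e on N9 at the reactant end of the path and then shows a charge of -0.23 e on N9 at the transition state. The migrating carbon has a charge of 0.43 e on C8 at the reactant end of the path and then a charge of 0.45 e on C8 at the transition state.

What do the bonds themselves say at the saddle point? The two bonds to the migrating carbon appear as C8-N7 with a bond order of 0.61 and C8-N9 with a bond order of 0.54. The two bonds at C4 appear as N9-C4 with a bond order of 1.49 and C4-N7 with a bond order of 1.32.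

How far has each change gone? C8-N7 stands at 53% of its change in bond order, and C8-N9 stands at 52% of its change in bond order. C8-N7 and C8-N9 are about equally far along at the transition state, and one figure for that balance is a synchronicity of 0.99 at the transition state. On average the two forming and breaking bonds stand at 53% of their change in bond order at the transition state. The blind forecast that the transition state would be central holds: the transition state is central.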